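Notes to self on the ring-folding step `[H]/[N:7]=[c:3]1\onc[cH:2][cH:8]1>>C1=NO[C@:3]23[NH:7][C@H:8]2[C@H:2]13`. What the forecaster could see: the two drawn structures, the list of bonds that change, the method and the medium. What it could not see: any energy, any distance, any bond order from the calculation.

Reading the drawing is simple enough. The reactant `[H]/[N:7]=[c:3]1/[cH:8][cH:2]cno1` is a six-membered ring with an imine nitrogen, N7, standing outside the ring on C3. C3 is joined to C8, and C8 is joined to C2. In the product `C1=NO[C@:3]23[NH:7][C@H:8]2[C@H:2]13`, N7-C8 forms and C3-C2 forms. That gives two three-membered rings, one holding N7, C3 and C8, the other holding C3, C8 and C2. The four reacting atoms N7, C3, C8 and C2 make up the ring of the transition state.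

Now the forecast. The forecaster reasoned that both new bonds close across a four-atom conjugated unit while the central bond stays. It thought that the end atoms would have to twist into one another to do this. It expected the product, with two small rings sharing an edge, to lie high above the reactant. The forecaster concluded that the barrier should be very high, beyond what an ordinary ring closure would cost. It expected the oxygen on C3 to give only slight help. For the geometry, the forecaster expected N7-C8 to trail C3-C2 a little at the saddle point. Both distances should, in its view, still exceed their final values. Since it judged the step to be strongly uphill, the forecaster expected a transition state that would look like the product and would come late.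

Then the calculation, geometry before energy. At the saddle point it gives N7-C8 at 1.62 Å and C3-C2 at 1.96 Å at the transition state. For reference, the finished cage has an N7-C8 distance of 1.48 Å at the product end of the path and a C3-C2 distance of 1.49 Å. A word on definitions before I use them: the bond orders are of Wiberg's kind, in the IAO basis and the charges are IAO charges, at B3LYP-D3(BJ)/def2-SVP. The calculation finds that the bond order of N7-C8 at the transition state, 0.81, is larger than that of C3-C2, 0.39. In terms of progress, N7-C8 has covered 85% of the way to its product bond order at the transition state, and C3-C2 has covered 41% of the way to its product bond order. So the forecaster's guess that N7-C8 would trail C3-C2 does not hold. As for the sequence, along the path C3-C2 lags behind N7-C8, and along the path the bonds change in one stage. The two bonds drawn as double in the reactant are also worth a look: the calculation gives an N7-C3 bond order of 1.18 at the transition state and a C8-C2 bond order of 1.01. For the charges on the carbon end, the calculation gives -0.15 e on C2 at the reactant end of the path and then -0.30 e on C2 at the transition state.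

Energies next, with the convention noted once: energies are given in electronic energy at ωB97M-V/def2-TZVP//B3LYP-D3(BJ)/def2-SVP in the gas phase, unless something else is named, and a barrier is counted from the minimum at the reactant end of the path. The calculation gives a barrier of 85.3 kcal/mol in electronic energy above the minimum at the reactant end of the path at ωB97M-V/def2-TZVP//B3LYP-D3(BJ)/def2-SVP in the gas phase. For the step as a whole it gives a reaction energy of 63.5 kcal/mol in electronic energy between the minima at the two ends of the path at ωB97M-V/def2-TZVP//B3LYP-D3(BJ)/def2-SVP in the gas phase.

Finally the guesses, one at a time. On the height of the climb: the blind forecast of 68.0 kcal/mol for the barrier in electronic energy above the minimum at the reactant end of the path at ωB97M-V/def2-TZVP//B3LYP-D3(BJ)/def2-SVP in the gas phase came out 17.3 kcal/mol too low. On the nitrogen-carbon closure: the blind forecast of 2.05 Å for N7-C8 at the transition state came out 0.43 Å too long. On the carbon-carbon closure: the forecast of 1.95 Å for C3-C2 came out 0.01 Å too short, which counts as a hit. On where the saddle point sits along the path: the blind forecast that the transition state would be late holds: this is a late transition state.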